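Start with what the forecaster had in front of it. It saw the structures, the bonds that change, the level of theory and the medium, and it saw no number of the calculation. Here is the reaction in that same form: `CC(C)(C)[C:2]#[N+:1][N-:9]C.CS[C:7]#[CH:8]>>CS[c:7]1[c:2](C(C)(C)C)[n:1][n:9](C)[cH:8]1`.

As drawn, from left to right, this step is a 1,3-dipolar cycloaddition of a nitrile imine to an alkyne.

Partner A is `C[N-:9][N+:1]#[C:2]C(C)(C)C`, which bears N1, C2 and N9, and partner B is `[CH:8]#[C:7]SC`, which bears C7 and C8. What can you read off the drawing? The left side holds two molecules and the right side holds one. Two bonds form, C2-C7 and N9-C8. The product contains a five-membered ring. The tert-butyl group stands on C2, the methylthio group stands on C7, and C8 carries the hydrogen of the alkyne.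

Now follow the forecaster's reasoning. The forecaster reasoned that closing this ring should be strongly downhill, and it concluded that the transition state should come early, with both new bonds long.

How high should the barrier be? The forecaster assumed that an unactivated alkyne should react only modestly with a nitrile imine. The forecaster reasoned that the tert-butyl and methylthio groups, ending up adjacent, should push the barrier up. It argued that the entropy cost of joining two molecules should push the same way.

And how long should the two new bonds be? The forecaster pictured C2 as fairly electron-rich and C7 as polarized by its methylthio group into the better acceptor end. It concluded that C2-C7 should be the shorter of the two new bonds at the saddle point, and that N9-C8 should trail it.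

Now open the calculation, and begin with the geometry of the saddle point. The optimised structure has C2-C7 measuring 2.49 Å at the transition state. The forecast of 2.28 Å for C2-C7 proved 0.21 Å too short.

What about the other new bond? In that same structure you find N9-C8 measuring 2.29 Å. The forecast of 2.42 Å for N9-C8 proved 0.13 Å too long, which counts as a hit. But the guess that C2-C7 would be the shorter of the two new bonds did not hold: N9-C8 is the shorter.

For scale, look at the ring at the end of the path, which has C2-C7 measuring 1.43 Å at the product end of the path and N9-C8 measuring 1.36 Å.

Lengths are one measure, and bond orders are another. The charges are IAO charges and the bond orders are of Wiberg's kind, in the IAO basis, at B3LYP-D3(BJ)/def2-SVP. At the saddle point the two new bonds carry a bond order of 0.18 for C2-C7 at the transition state and a bond order of 0.23 for N9-C8. The two triple bonds of the drawing carry a bond order of 2.13 for C2-N1 and a bond order of 2.56 for C7-C8.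

How far have the new bonds come on their way to the product? C2-C7 has covered 13% of the way to its product bond order, and N9-C8 has covered 17% of the way to its product bond order. On average the two forming bonds stand at 15% of their change in bond order.

So where on the path does the saddle point stand? The blind forecast that the transition state would be early holds: the saddle point is early.

You may also ask how the path is built. The path has a single stage, and at the transition state, N9-C8 and C2-C7 are about equally far along.

Next, turn to the frontier orbitals of the two separate partners. In one direction you have a gap of 5.6 eV from the HOMO of partner A to the LUMO of partner B at B3LYP-D3(BJ)/def2-SVP. In the other direction you have a gap of 5.8 eV from the HOMO of partner B to the LUMO of partner A at B3LYP-D3(BJ)/def2-SVP.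

That leaves the energies, so let us fix what they mean. What follows is free energy (low modes after Grimme, 1 M) at ωB97M-V/def2-TZVP on geometries from B3LYP-D3(BJ)/def2-SVP in the gas phase, with each barrier counted from the separated molecules, wherever nothing else is named. Across the whole step, from both partners to the ring, the calculation sets a -94.3 kcal/mol reaction energy between the separate, relaxed molecules of the two sides, in free energy (low modes after Grimme, 1 M) at ωB97M-V/def2-TZVP//B3LYP-D3(BJ)/def2-SVP in the gas phase.

And the climb to the saddle point, how high is it? The calculation places it at a barrier of 16.5 kcal/mol above the separated molecules, in free energy (low modes after Grimme, 1 M) at ωB97M-V/def2-TZVP//B3LYP-D3(BJ)/def2-SVP in the gas phase. The blind forecast of 21.0 kcal/mol for the barrier in free energy (low modes after Grimme, 1 M) above the separated molecules at ωB97M-V/def2-TZVP//B3LYP-D3(BJ)/def2-SVP in the gas phase proved 4.5 kcal/mol too high.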